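The ring of atoms to watch has five members at the saddle point, and the drawn reaction names them: `COC(=O)C[N:7]=[N+:6]=[N-:8].C/[CH:3]=[CH:1]/[N+](=O)[O-]>>COC(=O)C[N:7]1[N:6]=[N:8][C@H:1]([N+](=O)[O-])[C@H:3]1C`. The step drawn here, read from left to right, is a 1,3-dipolar cycloaddition of an azide to an alkene.

The end nitrogen N7 of the azide carries the methylene next to the ester group. The alkene has a nitro group on C1 and a methyl group on C3. Reading across the arrow, two bonds form, N7-C3 and N8-C1, and these close the ring of the product. C3-C1 drops to a single bond, and so does N7-N6. In the product, N7 is bonded to the carbon with the methyl group, and N8 to the carbon with the nitro group.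

For a chemist planning this step, the barrier is the figure to reach for, and a barrier always belongs to a level. The structures were found at B3LYP-D3(BJ)/def2-SVP: the saddle point and the minima on both sides were optimised there, and every other level here is a single point on those geometries. How high is the barrier at each level? What does the reaction energy come to? And how far does each barrier lie from the figure at the geometry's own level?

One convention comes ahead of the energies: unless something else is named, an energy here is an electronic energy at B3LYP-D3(BJ)/def2-SVP in the gas phase and a barrier is counted from the separated molecules. The starting figure is a barrier of 8.1 kcal/mol in electronic energy above the separated molecules at B3LYP-D3(BJ)/def2-SVP in the gas phase. Next comes a barrier of 17.3 kcal/mol in electronic energy above the separated molecules at B3LYP/def2-SVP//B3LYP-D3(BJ)/def2-SVP in the gas phase. A further functional on the same basis set brings a barrier of 8.2 kcal/mol in electronic energy above the separated molecules at PBE0-D3(BJ)/def2-SVP//B3LYP-D3(BJ)/def2-SVP in the gas phase. The last two levels share one functional and differ in basis set. The first of the pair gives a barrier of 14.2 kcal/mol in electronic energy above the separated molecules at ωB97X-D/6-311+G(d,p)//B3LYP-D3(BJ)/def2-SVP in the gas phase. The second gives a barrier of 17.9 kcal/mol in electronic energy above the separated molecules at ωB97X-D/def2-TZVP//B3LYP-D3(BJ)/def2-SVP in the gas phase.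

Now the other end of the path, the product against the two starting molecules. The starting figure here is a reaction energy of -27.8 kcal/mol in electronic energy between the separate, relaxed molecules of the two sides at B3LYP-D3(BJ)/def2-SVP in the gas phase. Next comes a reaction energy of -19.6 kcal/mol in electronic energy between the separate, relaxed molecules of the two sides at B3LYP/def2-SVP//B3LYP-D3(BJ)/def2-SVP in the gas phase. The further functional brings a reaction energy of -35.0 kcal/mol in electronic energy between the separate, relaxed molecules of the two sides at PBE0-D3(BJ)/def2-SVP//B3LYP-D3(BJ)/def2-SVP in the gas phase. The pair gives a reaction energy of -30.4 kcal/mol in electronic energy between the separate, relaxed molecules of the two sides at ωB97X-D/6-311+G(d,p)//B3LYP-D3(BJ)/def2-SVP in the gas phase. Its second member gives a reaction energy of -26.6 kcal/mol in electronic energy between the separate, relaxed molecules of the two sides at ωB97X-D/def2-TZVP//B3LYP-D3(BJ)/def2-SVP in the gas phase.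

Back to the barrier, with each level held against the geometry's own, in the same order. In electronic energy in the gas phase, the change from B3LYP-D3(BJ)/def2-SVP to B3LYP/def2-SVP//B3LYP-D3(BJ)/def2-SVP raises the barrier, counted from the separated molecules, by 9.2 kcal/mol. For the further functional, in electronic energy in the gas phase, the change from B3LYP-D3(BJ)/def2-SVP to PBE0-D3(BJ)/def2-SVP//B3LYP-D3(BJ)/def2-SVP moves the barrier, counted from the separated molecules, by 0.1 kcal/mol: the two values count as about the same. For the first of the pair, in electronic energy in the gas phase, the change from B3LYP-D3(BJ)/def2-SVP to ωB97X-D/6-311+G(d,p)//B3LYP-D3(BJ)/def2-SVP raises the barrier, counted from the separated molecules, by 6.1 kcal/mol. For its second member, in electronic energy in the gas phase, the change from B3LYP-D3(BJ)/def2-SVP to ωB97X-D/def2-TZVP//B3LYP-D3(BJ)/def2-SVP raises the barrier, counted from the separated molecules, by 9.8 kcal/mol.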